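How far can one get with this step from the structures alone: `O[CH3:2].C[CH:5](C)[CH:9]=O>>C[CH2:5]C.O=[CH:9][CH2:2]O`?

Start with what the forecaster had in front of it: the structures, the bonds that change, the level and the medium, and no number from the calculation. It had no energy, no length and no charge. Partner A is `[CH3:2]O`, which bears C2 and H2, and partner B is `C[CH:5](C)[CH:9]=O`, which bears C5 and C9. Now read the drawing atom by atom. C2 carries H2 and the hydroxyl group. C5 carries two methyl groups and is bonded to C9, the formyl carbon. The bonds C5-H2 and C9-C2 form, and the bonds C2-H2 and C5-C9 break. H2 passes from C2 to C5 and the formyl carbon passes from C5 to C2, so C2, H2, C5 and C9 close a ring of four atoms at the transition state.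

The forecaster reasoned that a thermal four-centre exchange had no orbital-symmetry-allowed path. It expected the hydroxyl group on C2 and the two methyl groups on C5 to trim the barrier somewhat and no more. It also expected the formyl group to spread some electron density over its oxygen as it migrated. The forecaster reasoned that the products should be only slightly favoured. It concluded that a symmetric double exchange close to thermoneutral would have a central transition state. It guessed a length for C2-H2 there, and it guessed a length for C9-C2.

Take the height of the climb. Energies are given in electronic energy at M06-2X/def2-TZVP//B3LYP-D3(BJ)/def2-SVP in the gas phase, unless something else is named, and a barrier is counted from the separated molecules. With the saddle point and the minima on both sides kept as optimised at B3LYP-D3(BJ)/def2-SVP, the barrier in electronic energy above the separated molecules in the gas phase comes to 78.3 kcal/mol at B3LYP-D3(BJ)/def2-SVP, 83.0 kcal/mol at ωB97M-V/def2-TZVP and 81.6 kcal/mol at M06-2X/def2-TZVP. The blind forecast of 78.0 kcal/mol for the barrier in electronic energy above the separated molecules at M06-2X/def2-TZVP//B3LYP-D3(BJ)/def2-SVP in the gas phase was 3.6 kcal/mol too low. The energy balance of the step is a -2.6 kcal/mol reaction energy in electronic energy between the separate, relaxed molecules of the two sides at M06-2X/def2-TZVP//B3LYP-D3(BJ)/def2-SVP in the gas phase.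

What does the climb cost each molecule? The electronic distortion energy of partner B at B3LYP-D3(BJ)/def2-SVP in the gas phase, 41.8 kcal/mol, is larger than that of partner A, 37.1 kcal/mol. Beside those costs stands an electronic interaction energy of -0.7 kcal/mol between the two distorted partners at the transition state at B3LYP-D3(BJ)/def2-SVP in the gas phase. The frontier orbitals of the two molecules come next. The gap from the HOMO of partner B to the LUMO of partner A at B3LYP-D3(BJ)/def2-SVP, 8.4 eV, is larger than the gap from the HOMO of partner A to the LUMO of partner B at B3LYP-D3(BJ)/def2-SVP, 6.5 eV.

Now the bonds themselves, starting with the new link between the two carbons. Along the computed path one finds C9-C2 at 1.52 Å at the product end of the path and C9-C2 at 1.93 Å at the transition state. The forecast of 2.15 Å for C9-C2 was 0.22 Å too long. The bond that H2 leaves is the other length in question. The optimised structures give C2-H2 at 1.10 Å at the reactant end of the path and C2-H2 at 1.49 Å at the transition state. The forecast of 1.38 Å for C2-H2 was 0.11 Å too short. The two remaining bonds have C5-H2 at 1.50 Å and C5-C9 at 1.94 Å.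

The bond orders are of Wiberg's kind, in the IAO basis and the charges are IAO charges, at B3LYP-D3(BJ)/def2-SVP. Charge passes between the molecules: partner A has given up 0.29 e of charge at the transition state, and partner B has taken up 0.29 e of charge at the transition state. Bond by bond, C5-H2 has made 22% of its change in bond order at the transition state, and C9-C2 has made 46% of its change in bond order. On the breaking side, C2-H2 has made 77% of its change in bond order, and C5-C9 has made 54% of its change in bond order. On average the four forming and breaking bonds stand at 50% of their change in bond order. The blind forecast that the transition state would be central holds: this is a central transition state.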